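`Fc1ccc([C:8]2=[C:3](F)[C:10](=[O:6])[C:7](=[O:1])[O:2]2)cc1>>[O+:1]#[C-:7].Fc1ccc([C:8](=[O:2])[C:3](F)=[C:10]=[O:6])cc1`

`F[C:3]1=[C:8](Cl)[O:2][C:7](=[O:1])[C:10]1=[O:6]>>[O+:1]#[C-:7].F[C:3]([C:8](Cl)=[O:2])=[C:10]=[O:6]`

The two reactions shown share their class: either one, taken from left to right as drawn, is a loss of carbon monoxide from a furan-2,3-dione to an alpha-oxoketene.

Both the 4-fluorophenyl member and the chloro member have a single molecule on the left-hand side: a five-membered ring of O2, C7, C10, C3 and C8, with O1 double-bonded to C7, O6 double-bonded to C10, a fluorine atom on C3 and a double bond between C3 and C8. The right-hand side of each holds two molecules: carbon monoxide, made up of C7 and O1, and an open-chain alpha-oxoketene, in which C8 is a carbonyl carbon, C3 bears the fluorine atom, and C10 is the central carbon of the ketene unit. Two bonds of the left-hand side are gone: O2-C7 breaks and C7-C10 breaks, so the ring is absent from the right-hand side. O2-C8 rises to a double bond, C10-C3 rises to a double bond, and C3-C8 drops to a single bond. C7-O1, double on the left-hand side, is a triple bond on the right-hand side. The one group that is changed stands on C8: a 4-fluorophenyl ring in the 4-fluorophenyl member, a chlorine atom in the chloro member. On the left-hand side, its carrier C8 is a ring carbon whose bonds to O2 and C3 both change. C8 is an end of neither broken bond, but it is bonded to O2, an end of O2-C7. On the right-hand side, the group is on C8, the carbonyl carbon of the alpha-oxoketene, next to C3.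

Reaction energies are ranked with their signs, the more negative being the lower, and not ranked at 1.0 kcal/mol or less apart; gas phase and electronic energy are common to the four reaction energies; right-hand side less left-hand side, taken between the separate, relaxed molecules of the two sides: that is either member's reaction energy; at neither level is a structure relaxed again: reactants and products stand as optimised at B3LYP-D3(BJ)/def2-SVP.

The reaction energies at M06-2X/def2-TZVP are 24.8 kcal/mol (the 4-fluorophenyl member) and 11.6 kcal/mol (the chloro member); the chloro member's reaction energy is the lower of the two, by 13.2 kcal/mol.

At ωB97M-V/def2-TZVP the 4-fluorophenyl member shows a reaction energy of 23.2 kcal/mol, the chloro member one of 10.7 kcal/mol; the two differ by 12.5 kcal/mol, with the chloro member the lower.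

The difference, the chloro member's reaction energy less the 4-fluorophenyl member's, is itself a reaction energy: that of a formal exchange, the chloro member's reaction run forwards and the 4-fluorophenyl member's run backwards.

On going from M06-2X/def2-TZVP to ωB97M-V/def2-TZVP the reaction energy of the 4-fluorophenyl member shifts by -1.6 kcal/mol, the one of the chloro member by -0.9 kcal/mol: the difference goes from -13.2 kcal/mol to -12.5 kcal/mol, a change of 0.7 kcal/mol.

From 284 reactions of this class 391 pairs were formed and counted: this change of level shifts a reaction energy by 0.7 kcal/mol and the difference within a pair by 0.2 kcal/mol, median sizes; in eight pairs out of ten the difference changes by at most 0.8 kcal/mol; a lower member is named at M06-2X/def2-TZVP in 229 pairs; at ωB97M-V/def2-TZVP that member stays lower in 212, gives way in none, and the call is too close in 17; this pair was itself counted for the class.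

Looking ahead to the next pair of this class, take the difference at ωB97M-V/def2-TZVP to be its value at M06-2X/def2-TZVP: within 0.8 kcal/mol of that value eight times out of ten; of the 229 ranked pairs the ranking survives in 212; one reaction energy alone shifts by 0.7 kcal/mol in the median, at least double the 0.2 kcal/mol of a difference; what is measured is the change of level, not the error of either level.

Carried over unchanged, this pair's difference would be off by 0.7 kcal/mol, within the 0.8 kcal/mol allowed; the ranking is the same both times: the chloro member lies lower at M06-2X/def2-TZVP and at ωB97M-V/def2-TZVP.

How often such an estimate holds was counted on some computed cases of the class; for further cases it may hold less often.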